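Start with the structures on the board: `COC(=O)[C:6](=[CH2:7])[CH2:9][O:4][C:8]#[N:1]>>COC(=O)[C:6]([CH2:7][N:1]=[C:8]=[O:4])=[CH2:9]`. What sits on the reacting atoms? C6 carries the ester group and also joins C7 and C9. C7 is a bare methylene end, double-bonded to C6. C9 is a methylene that holds O4, and O4 holds the cyano group, with C8 triple-bonded to N1.

Which bonds must change? N1-C7 forms and O4-C9 breaks. C6-C7 drops to a single bond, C9-C6 rises to a double bond, C8-O4 rises to a double bond and N1-C8 drops to a double bond. Walk around the reacting atoms and you pass N1, C8, O4, C9, C6 and C7, a ring of six atoms at the transition state. As drawn, from left to right, this step is a [3,3]-sigmatropic rearrangement of an allylic cyanate or thiocyanate to an isocyanate or isothiocyanate.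

How hard should this be from the drawing alone? The forecaster reasoned that the six atoms would shift in one concerted, cyclic process with no charge separation of consequence. It expected partial positive character on the allyl unit to be somewhat disfavoured by the ester group at the central carbon. It judged that penalty to be small and expected the rearrangement to stay easy.

And the energy of the whole step? The forecaster argued that a cyanate should be considerably less stable than the isocyanate. It reasoned that trading an oxygen-carbon single bond and a nitrogen-carbon triple bond for two cumulated double bonds and a nitrogen-carbon single bond would be strongly downhill. It assumed that the ester group would conjugate with the alkene on both sides and would have no strong effect on the balance.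

Now you need a convention for the numbers: what follows is electronic energy at ωB97M-V/def2-TZVP on geometries from B3LYP-D3(BJ)/def2-SVP in the gas phase wherever nothing else is named, with each barrier counted from the reactant at its lowest located minimum. The calculation arrives at an 18.7 kcal/mol barrier in electronic energy above the reactant at its lowest located minimum at ωB97M-V/def2-TZVP//B3LYP-D3(BJ)/def2-SVP in the gas phase. The blind forecast of 24.0 kcal/mol for the barrier in electronic energy above the reactant at its lowest located minimum at ωB97M-V/def2-TZVP//B3LYP-D3(BJ)/def2-SVP in the gas phase was 5.3 kcal/mol too high.

What happens if you keep the structures and change the method? The barrier in electronic energy above the reactant at its lowest located minimum in the gas phase, always with the saddle point and the minima on both sides as optimised at B3LYP-D3(BJ)/def2-SVP, comes to 15.3 kcal/mol at B3LYP-D3(BJ)/def2-SVP, 21.4 kcal/mol at M06-2X/6-311+G(d,p), 17.9 kcal/mol at PBE0-D3(BJ)/def2-SVP, 19.2 kcal/mol at ωB97X-D/def2-TZVP and 18.7 kcal/mol at ωB97M-V/def2-TZVP. How far does each one sit from the method that supplied the geometries? In electronic energy in the gas phase, the change from B3LYP-D3(BJ)/def2-SVP to PBE0-D3(BJ)/def2-SVP//B3LYP-D3(BJ)/def2-SVP raises the barrier, counted from the reactant at its lowest located minimum, by 2.6 kcal/mol. Next, in electronic energy in the gas phase, the change from B3LYP-D3(BJ)/def2-SVP to ωB97X-D/def2-TZVP//B3LYP-D3(BJ)/def2-SVP raises the barrier, counted from the reactant at its lowest located minimum, by 3.9 kcal/mol. Finally, in electronic energy in the gas phase, the change from B3LYP-D3(BJ)/def2-SVP to M06-2X/6-311+G(d,p)//B3LYP-D3(BJ)/def2-SVP raises the barrier, counted from the reactant at its lowest located minimum, by 6.1 kcal/mol.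

Where does the step lead? The path has a reaction energy of -27.6 kcal/mol in electronic energy between the minima at the two ends of the path at ωB97M-V/def2-TZVP//B3LYP-D3(BJ)/def2-SVP in the gas phase. The two sides show a reaction energy of -27.6 kcal/mol in electronic energy between the separate, relaxed molecules of the two sides at ωB97M-V/def2-TZVP//B3LYP-D3(BJ)/def2-SVP in the gas phase. The step has a reaction energy of -32.0 kcal/mol in electronic energy between the minima at the two ends of the path at B3LYP-D3(BJ)/def2-SVP in the gas phase. The blind forecast of -26.0 kcal/mol for the reaction energy in electronic energy between the separate, relaxed molecules of the two sides at ωB97M-V/def2-TZVP//B3LYP-D3(BJ)/def2-SVP in the gas phase was 1.6 kcal/mol too high, which counts as a hit.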